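Start with the nitrile oxide `N#Cc1cccc([C:8]#[N+:4][O-:1])c1`. Its reacting carbon C8 carries an aryl ring, and that ring has a cyano group in the position meta to C8. As drawn, C8 is triply bonded to N4, N4 bears a formal positive charge, and O1 at the end of the chain bears a formal negative charge.

The partner is the alkyne `CCO[C:3]#[CH:9]`. Its two carbons differ: C3 carries an ethoxy group, and C9 carries only a hydrogen.

Which atoms can join? The chain from C8 through N4 to O1 has two ends and the alkyne has two carbons, so two pairings exist. In the substituted carbon at carbon path, drawn as `N#Cc1cccc([C:8]#[N+:4][O-:1])c1.CCO[C:3]#[CH:9]>>CCO[c:3]1[c:8](-c2cccc(C#N)c2)[n:4][o:1][cH:9]1`, C8-C3 forms and O1-C9 forms. Its product is `CCO[c:3]1[cH:9][o:1][n:4][c:8]1-c1cccc(C#N)c1`, with the ethoxy group on the ring carbon beside the aryl-bearing C8. In the substituted carbon at oxygen path, drawn as `N#Cc1cccc([C:8]#[N+:4][O-:1])c1.CCO[C:3]#[CH:9]>>CCO[c:3]1[o:1][n:4][c:8](-c2cccc(C#N)c2)[cH:9]1`, C8-C9 forms and O1-C3 forms. Its product is `CCO[c:3]1[cH:9][c:8](-c2cccc(C#N)c2)[n:4][o:1]1`, with the ethoxy group on the ring carbon bonded to O1. Each product holds a ring of five atoms: O1, N4, C8 and the two alkyne carbons.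

Which pairing would come with the lower barrier? The forecaster reasoned that the ethoxy group would feed electron density into the triple bond and that the push would end up on C9. C3 would then carry a partial positive charge, and C9 would be the nucleophilic end of the alkyne. The forecaster expected C8 to be the electrophilic end of the dipole and O1 to be its nucleophilic end. The cyano group on the ring should drain further electron density from C8. The best matched pairing would then put C9 on C8 and C3 on O1. The forecaster reasoned that the other pairing would set the ethoxy group and the aryl ring on neighbouring ring atoms, and that this would count against it. The forecaster expected that the substituted carbon at oxygen path would have the lower barrier, and that the preference would be clear rather than marginal.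

What follows is electronic energy at ωB97M-V/def2-TZVP on geometries from B3LYP-D3(BJ)/def2-SVP in the gas phase, with each barrier counted from the separated molecules, wherever nothing else is named. The blind forecast that the substituted carbon at oxygen path would have the lower barrier holds: the barrier in electronic energy above the separated molecules at ωB97M-V/def2-TZVP//B3LYP-D3(BJ)/def2-SVP in the gas phase on the substituted carbon at oxygen path, 13.0 kcal/mol, is lower than that on the substituted carbon at carbon path, 15.0 kcal/mol. On the size of the gap, the blind forecast of 4.0 kcal/mol for the gap by which the substituted carbon at oxygen path would lie below the other, both barriers taken in electronic energy above the separated molecules at ωB97M-V/def2-TZVP//B3LYP-D3(BJ)/def2-SVP in the gas phase, came out 2.0 kcal/mol too large, which counts as a hit.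

What do the two saddle points look like? On both paths the reacting atoms form a ring of five atoms. By bond order is meant the Wiberg bond order in the IAO basis, by charge the IAO charge, at B3LYP-D3(BJ)/def2-SVP. The two new bonds stand at 2.24 Å for C8-C3 and 2.33 Å for O1-C9 at the transition state of the substituted carbon at carbon path. The rival saddle point has 2.12 Å for C8-C9 and 2.89 Å for O1-C3 at the transition state of the substituted carbon at oxygen path. The transition state is early in both paths.

The two barriers can now be set against each other. The barrier in electronic energy above the separated molecules at ωB97M-V/def2-TZVP//B3LYP-D3(BJ)/def2-SVP in the gas phase of the substituted carbon at oxygen path lies 2.0 kcal/mol below that of the substituted carbon at carbon path. The substituted carbon at oxygen path is favoured over the substituted carbon at carbon path, of the paths computed.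

How do the barriers stand at the level of the geometries? The barrier in electronic energy above the separated molecules at B3LYP-D3(BJ)/def2-SVP in the gas phase on the substituted carbon at oxygen path, 6.7 kcal/mol, is lower than that on the substituted carbon at carbon path, 10.3 kcal/mol.

And the products? The reaction energy in electronic energy between the separate, relaxed molecules of the two sides at ωB97M-V/def2-TZVP//B3LYP-D3(BJ)/def2-SVP in the gas phase on the substituted carbon at oxygen path, -96.2 kcal/mol, is lower than that on the substituted carbon at carbon path, -89.4 kcal/mol.

Now the charges at the two saddle points, atom by atom. Start at the carbon that carries the aryl ring. The charge on C8 at the transition state of the substituted carbon at carbon path, 0.02 e, and that at the transition state of the substituted carbon at oxygen path, 0.04 e, are about the same.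

The alkyne carbons come next. The substituted carbon at carbon path has a charge of 0.12 e on C3 at the transition state of the substituted carbon at carbon path and a charge of -0.28 e on C9. The substituted carbon at oxygen path has a charge of 0.20 e on C3 at the transition state of the substituted carbon at oxygen path and a charge of -0.34 e on C9.

That leaves O1. The charge on O1 at the transition state of the substituted carbon at carbon path, -0.28 e, is more positive than that at the transition state of the substituted carbon at oxygen path, -0.38 e.

Does the charge on O1 at the transition state go along with the barrier in this pair?

In this pair the lower barrier in electronic energy above the separated molecules at ωB97M-V/def2-TZVP//B3LYP-D3(BJ)/def2-SVP in the gas phase goes with the more negative charge on O1 at the transition state.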